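We put the whole molecule on the board: `N#Cc1c(O)c2c([nH]c1=O)[s:9][c:3](-[c:6]1[cH:5]ccc[c:8]1[OH:7])[c:1]2-[c:4]1ccccc1`. Starting at the cyano group on the six-membered pyridone ring, we pass the ring hydroxy group, cross the ring fusion into the five-membered thiophene, reach C3 beside S9, and step along C3-C6 into the hydroxyphenyl ring, the part that moves. We hold the fused frame still and swing that ring about the bond. The step is a biaryl-type turn through the plane. Next to the axis, C8 bears a hydroxy group, C5 bears a hydrogen, C1 bears an aryl ring and S9 is bare. In the flat form C1 lines up with C5, and S9 with C8. The neural network potential OrbMol v2 gave energies and geometries alike.

The forecaster saw one crowded edge and one attractive edge on the hydroxyphenyl ring. In the flat form H5 pressed against C4 and the face of the phenyl ring, which already stood well out of the thiophene plane, and that was taken as the main cost, eased by the wide exterior angles of a five-membered ring. On the other edge the five-membered ring splayed the hydroxyl away from S9, and the hydroxyl hydrogen could turn toward sulfur for a weak contact, strongest near planarity. Overlap between the rings also favoured flatness, with the electron-poor fused pyridone pulling density from the electron-rich phenol through the thiophene. The forecaster therefore judged the flat form only modestly strained and placed the start at a moderate twist, one that kept the sulfur contact and relieved H5. The neighbouring phenyl ring could tilt a little to ease the passage, and the barrier was expected to be small.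

Now we turn to the calculation and follow the ring through the whole passage, from one minimum to the other. The twist of one ring against the other goes from about 55° in the first minimum to 0° at the transition state and to about 55° in the second minimum. The forecast of 42° for the twist at the start was about 13° too narrow. The dihedral angle C1-C3-C6-C8 is 180° at the transition state. Where C1 passes C5, the nearest approach is C4···H5 at 2.26 Å, and where S9 passes C8, S9···O7 closes to 2.60 Å at the transition state. The potential's training target was ωB97M-V/def2-TZVPD, which it reproduces approximately. C3-C6 reads 1.49 Å at the transition state, against 1.48 Å in the first minimum and 1.48 Å in the second minimum. The angle S9-C3-C6 keeps the value 120° from start to end. C1-C4 turns as well on the way. The scale is gas-phase electronic energy, and a barrier counts from the first minimum, save where noted. The turn crosses a saddle point 3.9 kcal/mol above the start in electronic energy and carries a barrier of 4.7 kcal/mol in free energy at 298 K, low modes after Grimme. Only one starting conformer was followed. For the barrier in electronic energy the guess was 3.0 kcal/mol, 0.9 kcal/mol too low. The end lies at 0.0 kcal/mol in electronic energy against the start, which counts as level. In free energy at 298 K, end minus start is 0.0 kcal/mol. Only this passage was computed, not the one that brings C1 past C8.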